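Which bonds change between the labelled atoms of the step `[OH+]=C(/[CH:2]=[CH:1]/C(F)(F)F)/[CH:7]=[CH:6]/C(F)(F)F>>OC1=[CH:7][C@H:6](C(F)(F)F)[C@@H:1](C(F)(F)F)[CH+:2]1`, and what does each reacting atom bear in the product? A trifluoromethyl group sits on C1 and another on C6, and each of these two carbons also carries one hydrogen. C2 and C7 each carry one hydrogen and stand next to the central carbon, which has no label and bears the oxygen. The step drawn here, read from left to right, is a Nazarov cyclisation.

The reactant `[OH+]=C(/[CH:2]=[CH:1]/C(F)(F)F)/[CH:7]=[CH:6]/C(F)(F)F` is a protonated ketone with two alkenyl arms, one on each side of the central carbon. The oxygen carries a hydrogen and the formal positive charge, and it is drawn with a double bond to the central carbon. Each arm holds one carbon-carbon double bond, C1-C2 in one arm and C7-C6 in the other. Each of these is drawn trans, with the central carbon on one end and the trifluoromethyl group on the other. C1 and C6 are the terminal carbons of the two arms, and the step joins them. The new bond C1-C6 forms. C1-C2 drops to a single bond, and C7-C6 drops to a single bond.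

The product `OC1=[CH:7][C@H:6](C(F)(F)F)[C@@H:1](C(F)(F)F)[CH+:2]1` holds a new five-membered carbon ring made of the central carbon, C7, C6, C1 and C2. C1 and C6 are now ring carbons, each bearing a hydrogen and a trifluoromethyl group in the configuration drawn. C2 bears one hydrogen and the formal positive charge. C7 bears one hydrogen and is drawn with a double bond to the central carbon, which carries a neutral hydroxyl group.

Gas phase, electronic energies, barriers from the reactant at its lowest located minimum; the geometries come from B3LYP-D3(BJ)/def2-SVP. This step's barrier is 22.1 kcal/mol at M06-2X/def2-TZVP and 21.1 kcal/mol at ωB97M-V/def2-TZVP: it moves by -1.0 kcal/mol. Eight of ten of the 130 steps of its class computed alike show a move between -1.4 kcal/mol and -0.2 kcal/mol, with a median of -0.7 kcal/mol: this step lies inside that span. What to allow for on a next step of this class computed alike: 0.7 kcal/mol around the barrier at M06-2X/def2-TZVP with the class's median added, as in eight of ten or more of these steps. For this step too the sum came within the allowance: 21.4 kcal/mol, 0.3 kcal/mol from its barrier at ωB97M-V/def2-TZVP; taken as it is, the barrier at M06-2X/def2-TZVP misses that at ωB97M-V/def2-TZVP by 1.0 kcal/mol; this step is one of the 130 steps counted.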